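`O=c1o[cH:5][cH:2][cH:6][c:4]1C(F)(F)F.c1csc([C:7]#[CH:3])c1>>O=C1O[C@H:5]2[CH:2]=[CH:6][C@:4]1(C(F)(F)F)[C:7](c1cccs1)=[CH:3]2`

`O=c1o[cH:5][cH:2][cH:6][c:4]1C(F)(F)F.FC(F)(F)[C:7]#[CH:3]>>O=C1O[C@@H:5]2[CH:2]=[CH:6][C@@:4]1(C(F)(F)F)[C:7](C(F)(F)F)=[CH:3]2`

One class holds both reactions shown: taken from left to right as drawn, either one is a Diels-Alder reaction of a 2-pyrone with an alkyne.

One group separates the two reactions: the substituent on C7 is a 2-thienyl group in the 2-thienyl member and a trifluoromethyl group in the trifluoromethyl member. On the left-hand side of each stand two molecules. The pyrone, identical in both members, carries a trifluoromethyl group on C4, the ring carbon bonded to the carbonyl carbon; C5 is the ring carbon bonded to the ring oxygen, and C6 and C2 link C4 to C5. Its partner is a terminal alkyne, with a hydrogen on C3 and the varied group on C7. On the right-hand side of each stands one bridged bicyclic molecule. Two bonds are new in both members: C4-C7 and C5-C3. No pair of atoms bonded on the left is unbonded on the right; what is gone are multiple bonds. C4-C6 and C2-C5, double in the ring of the pyrone, are single bonds in the product, C6-C2 rises to a double bond, and the triple bond C7-C3 is a double bond on the right. The carbonyl carbon and the ring oxygen now form a bridge between C4 and C5. The varied group sits directly on C7, an atom whose bonds change, on both sides: on the left at one end of the triple bond, on the right on a carbon of the double bond that is also bonded to C4.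

Reaction energies are ranked with their signs, the more negative being the lower, and not ranked at 1.0 kcal/mol or less apart; neither the level nor the medium changes: each number is a reaction energy at B3LYP-D3(BJ)/def2-SVP in the gas phase; both reaction energies are defined alike: the difference between the separate, relaxed molecules of the two sides, with the left-hand side subtracted; reactants and products keep the structures optimised at B3LYP-D3(BJ)/def2-SVP, where their harmonic frequencies are computed as well; each free energy is that of ideal gases at 1 atm and 298.15 K; a product that is one molecule has less free motion than the two reactants had, and only the free energy counts that loss of entropy.

In electronic energy the 2-thienyl member shows a reaction energy of -34.7 kcal/mol, the trifluoromethyl member one of -39.7 kcal/mol; the trifluoromethyl member's reaction energy is the lower of the two, by 5.0 kcal/mol.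

The reaction energies in free energy are -16.1 kcal/mol (the 2-thienyl member) and -21.7 kcal/mol (the trifluoromethyl member); the trifluoromethyl member's reaction energy is the lower of the two, by 5.6 kcal/mol.

Subtracting the 2-thienyl member's reaction energy from the trifluoromethyl member's gives the energy of a formal exchange: the trifluoromethyl member's reaction forwards, the 2-thienyl member's backwards.

From electronic energy to free energy, +18.6 kcal/mol is the shift of the 2-thienyl member's reaction energy and +18.0 kcal/mol that of the trifluoromethyl member's; the difference between the two changes by 0.6 kcal/mol, from -5.0 kcal/mol to -5.6 kcal/mol.

For this class the count runs over 533 pairs, which draw on 315 reactions: the median sizes are 17.9 kcal/mol for the shift of a reaction energy and 0.6 kcal/mol for the change of a difference; in eight pairs out of ten the change stays at 1.9 kcal/mol or less; a lower member is named in electronic energy in 414 pairs; in free energy that member stays lower in 359, gives way in 2, and the call is too close in 53; this pair is part of that count.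

In the case of one more pair from this class, no correction is applied: the difference in electronic energy is taken over in free energy, and eight times out of ten that misses by 1.9 kcal/mol or less; of the 414 ranked pairs the ranking survives in 359; the 0.6 kcal/mol of a difference compares with 17.9 kcal/mol for a reaction energy on its own: at least double; whether the harmonic treatment is right in itself, these counts do not say.

This pair's own difference changes by 0.6 kcal/mol between the two settings, within the rule's 1.9 kcal/mol; the trifluoromethyl member stays the lower member, in electronic energy and in free energy.

How often such an estimate holds was counted on some computed cases of the class; for further cases it may hold less often.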